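A: Take the step as drawn: `N/N=C(\S)[C@]1(c2cccnc2)CC[CH2:8]C[S@+]1[O-].[N:7]1([O:4])C(c2c(cccc2)C1=O)=O>>N/N=C(\S)[C@]1(c2cccnc2)CC[CH:8]C[S@+]1[O-].c1cccc2c1C(=O)[N:7](C2=O)[OH:4]`.

B: What do the two partners look like?

A: The substrate has a six-membered ring with one sulfur in it, and that sulfur bears a positive formal charge and an oxygen with a negative one. The phthalimide oxyl carries its unpaired electron on O4, which is bonded to N7.

B: And what changes?

A: C8 is a ring carbon of the substrate, one methylene away from the sulfur. H8 moves from C8 to O4: C8-H8 breaks and H8-O4 forms.

A: The drawing shows a hydrogen atom transfer to the phthalimide N-oxyl radical.

B: What would someone reason from the structures alone?

A: The forecaster saw the structures, the changing bonds, the method and the questions, but no number. It reasoned that C8 was an ordinary secondary carbon with no neighbouring pi system or lone-pair donor. The radical left behind should gain no real stabilisation. The forecaster thought that the new oxygen-hydrogen bond would be weaker than the carbon-hydrogen bond lost.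

B: Anything from the sulfur group?

A: The forecaster reasoned that the polarised sulfur-oxygen group would withdraw electron density. The forecaster judged the oxyl strongly electrophilic. Partial positive charge should build on the carbon fragment, and that should raise the barrier somewhat. It thought that polar contacts between the partners might be partly lost in the reactive arrangement, and that would raise the barrier further.

B: And the transition state?

A: The forecaster reasoned that a step costing energy should place the hydrogen closer to the oxygen than in a symmetric transfer. It expected C8-H8 to be stretched and H8-O4 to stand above its final length.

B: Now the calculation.

A: Behind both energies and geometries stands a neural network potential named OrbMol v2. The potential was trained to match ωB97M-V/def2-TZVPD. Every electronic energy carries a correction from a small network taught on similar steps at the potential's target DFT level. Counting starts at the complex of both partners, in gas-phase electronic energy.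

B: What is the barrier?

A: The computation finds an activation barrier of 23.7 kcal/mol. The blind guess of 17.0 kcal/mol for the barrier lay 6.7 kcal/mol too low. Only one starting arrangement and conformer of the partners was followed.

B: What separates the two minima?

A: Computed, this step has a 13.4 kcal/mol reaction energy from the first minimum to the last, the products staying together as one complex.

B: What of the bond between N7 and O4?

A: The three structures carry N7-O4 at 1.25 Å at the reactant end of the path, N7-O4 at 1.33 Å in the transition structure and N7-O4 at 1.36 Å at the product end of the path.

B: Then the carbon side of the transferred hydrogen.

A: That side shows C8-H8 of length 1.09 Å at the start of the path and C8-H8 at 1.33 Å at the saddle point. The forecast of 1.32 Å for C8-H8 proved 0.01 Å too short.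

B: And the oxygen side?

A: There the optimised structures have H8-O4 at 0.98 Å in the path's last minimum and H8-O4 at 1.22 Å at the saddle point. The forecast of 1.18 Å for H8-O4 proved 0.04 Å too short. Electronic energies include no zero-point energy, and a hydrogen moves in this step.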